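In `C[CH2:1][OH:3].CC[C:5](C(F)F)=[O:7]>>C[CH:1]=[O:3].CC[C@H:5](C(F)F)[OH:7]` the bonds to make are H1-C5 and H3-O7, and the bonds to break are H1-C1 and O3-H3. As drawn, from left to right, this step is an uncatalysed transfer of two hydrogens from an alcohol to a carbonyl group. C1 carries a methyl group and O3, while C5 carries an ethyl group, a difluoromethyl group and O7. H1 travels between the two carbons, and H3 travels between the two oxygens. C1-O3 rises to a double bond, and C5-O7 drops to a single bond.

Someone planning a reaction wants one figure for a step like this, yet each figure belongs to a level. The saddle point and the minima on both sides were optimised at B3LYP-D3(BJ)/def2-SVP, and every other level here is a single point on those geometries. How high is the barrier at the geometry's own level? What does each other level give for this same saddle point? How far does each figure sit from the first one?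

What follows is electronic energy at B3LYP-D3(BJ)/def2-SVP in the gas phase, with each barrier counted from the separated molecules, wherever nothing else is named. The starting figure from the calculation is a 19.0 kcal/mol barrier at B3LYP-D3(BJ)/def2-SVP in the gas phase, in electronic energy, above the separated molecules. The first single point yields a 28.1 kcal/mol barrier at B3LYP/6-31G(d)//B3LYP-D3(BJ)/def2-SVP in the gas phase, in electronic energy, above the separated molecules. The next one, with the same basis set under another functional, comes out as a 25.0 kcal/mol barrier at M06-2X/6-31G(d)//B3LYP-D3(BJ)/def2-SVP in the gas phase, in electronic energy, above the separated molecules. A third functional enters with two basis sets, and its first single point delivers a 27.2 kcal/mol barrier at ωB97X-D/6-311+G(d,p)//B3LYP-D3(BJ)/def2-SVP in the gas phase, in electronic energy, above the separated molecules. Its second delivers a 22.5 kcal/mol barrier at ωB97X-D/def2-SVP//B3LYP-D3(BJ)/def2-SVP in the gas phase, in electronic energy, above the separated molecules.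

Now the balance between the two sides of the equation. The geometry's own level has a reaction energy of -3.5 kcal/mol at B3LYP-D3(BJ)/def2-SVP in the gas phase, in electronic energy, between the separate, relaxed molecules of the two sides. The first single point has a reaction energy of -2.7 kcal/mol at B3LYP/6-31G(d)//B3LYP-D3(BJ)/def2-SVP in the gas phase, in electronic energy, between the separate, relaxed molecules of the two sides. The second has a reaction energy of -3.8 kcal/mol at M06-2X/6-31G(d)//B3LYP-D3(BJ)/def2-SVP in the gas phase, in electronic energy, between the separate, relaxed molecules of the two sides. The third has a reaction energy of -3.4 kcal/mol at ωB97X-D/6-311+G(d,p)//B3LYP-D3(BJ)/def2-SVP in the gas phase, in electronic energy, between the separate, relaxed molecules of the two sides. The fourth has a reaction energy of -3.5 kcal/mol at ωB97X-D/def2-SVP//B3LYP-D3(BJ)/def2-SVP in the gas phase, in electronic energy, between the separate, relaxed molecules of the two sides.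

Back to the barrier, and to the gap each single point opens from the starting figure. Taking the levels in the same order, set against B3LYP-D3(BJ)/def2-SVP, B3LYP/6-31G(d)//B3LYP-D3(BJ)/def2-SVP raises the barrier, counted from the separated molecules, by 9.1 kcal/mol; both barriers are in electronic energy in the gas phase. For the second, set against B3LYP-D3(BJ)/def2-SVP, M06-2X/6-31G(d)//B3LYP-D3(BJ)/def2-SVP raises the barrier, counted from the separated molecules, by 6.0 kcal/mol; both barriers are in electronic energy in the gas phase. For the third, set against B3LYP-D3(BJ)/def2-SVP, ωB97X-D/6-311+G(d,p)//B3LYP-D3(BJ)/def2-SVP raises the barrier, counted from the separated molecules, by 8.2 kcal/mol; both barriers are in electronic energy in the gas phase. For the fourth, set against B3LYP-D3(BJ)/def2-SVP, ωB97X-D/def2-SVP//B3LYP-D3(BJ)/def2-SVP raises the barrier, counted from the separated molecules, by 3.5 kcal/mol; both barriers are in electronic energy in the gas phase.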